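In `[CH4:2].[H]/[N:3]=[CH:1]/[C:9](O)=[C:4]=C>>C=[C:4](/[C:9](O)=[CH:1]\[NH2:3])[CH3:2]`, the bonds to be made are C2-C4 and N3-H2, and the bond to be broken is C2-H2. A carbon-carbon bond forms, a hydrogen-nitrogen bond forms, a carbon-hydrogen bond breaks, a carbon-carbon single bond becomes a double bond, a carbon-carbon double bond becomes a single bond and a carbon-nitrogen double bond becomes a single bond: this pattern the step shares with the other members of its class, steps that start from two molecules, all from a public data set, all recomputed alike. The class takes in which changing bonds share an atom and leaves out all else in a structure; in size the members go up to 9 non-hydrogen atoms. One molecule is methane, `[CH4:2]`, whose carbon C2 carries four hydrogens, H2 among them. The other, `[H]/[N:3]=[CH:1]/[C:9](O)=[C:4]=C`, has a chain that runs from N3 through C1 and C9 to C4 and ends in a methylene carbon. N3 bears one hydrogen and is double-bonded to C1, which also bears one hydrogen. C9 carries a hydroxyl group, has a single bond to C1 and a double bond to C4. C4 is the central carbon of an allene unit, with double bonds to C9 and to the methylene carbon, and bears no hydrogen. H2 passes from C2 to N3, and C2 attaches to C4. In the same step, N3-C1 drops to a single bond, C9-C1 rises to a double bond and C9-C4 drops to a single bond. At the saddle point, the reacting atoms C2, C4, C9, C1, N3 and H2 form a ring of six atoms. The product, `C=[C:4]([CH3:2])/[C:9](O)=[CH:1]\[NH2:3]`, bears a methyl group on C4 and an amino group at N3, and its hydroxyl-bearing C9 is now double-bonded to C1. Barriers from the separated molecules, in electronic energy, in the gas phase, on geometries optimised at B3LYP-D3(BJ)/def2-SVP. At B3LYP/def2-SVP this step's barrier is 58.6 kcal/mol, at B3LYP-D3(BJ)/def2-SVP 53.8 kcal/mol: a move by -4.8 kcal/mol. Among the 51 steps of its class computed alike the median move is -6.1 kcal/mol; between -7.5 kcal/mol and -5.0 kcal/mol lie eight of ten: this step lies over the upper end of that span. What carries over to a next step computed alike is the barrier at B3LYP/def2-SVP plus the class's median, with an allowance of 1.4 kcal/mol, as an estimate of the barrier at B3LYP-D3(BJ)/def2-SVP: it held in eight of ten or more of these steps. Taken as it is, this step's barrier at B3LYP/def2-SVP misses the one at B3LYP-D3(BJ)/def2-SVP by 4.8 kcal/mol; with the median added it reads 52.5 kcal/mol and misses by 1.3 kcal/mol: within the allowance; the allowance is the greater distance from the median to an end of the span, so a step past the end nearer the median may still lie within it. This step is itself among the 51 steps counted.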